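Student: In this step, how far along the path from the two partners to the product does the saddle point lie, and how does that stand among steps of its kind?

Tutor: Take the drawing, `C[C:9]#[N+:2][CH2-:3].C[C:8](C(F)(F)F)=[CH2:6]>>C[C:9]1=[N:2][CH2:3][C@@:8](C)(C(F)(F)F)[CH2:6]1`, and mark the bonds to be made: C9-C6 and C3-C8. Two bonds form, and as drawn none breaks. As drawn, from left to right, this step is a 1,3-dipolar cycloaddition of a nitrile ylide to an alkene.

Now read the partners one at a time. The nitrile ylide `C[C:9]#[N+:2][CH2-:3]` has three atoms in a row at its reacting core: C9, N2 and C3, with N2 in the middle. C9 bears a methyl group and no hydrogen. C3 is a methylene end with two hydrogens. As drawn, N2 carries the formal positive charge and C3 the formal negative charge.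

The alkene `C[C:8](C(F)(F)F)=[CH2:6]` has its double bond between C6 and C8. C6 is a methylene end with two hydrogens. C8 bears no hydrogen: a methyl group and a trifluoromethyl group sit on it. The three fluorine atoms stand on the carbon of that group, next to C8, and take part in neither new bond.

Each new bond joins a carbon of the ylide to a carbon of the alkene. C9-C6 links the ylide carbon that bears the methyl group to the methylene end of the alkene. C3-C8 links the methylene end of the ylide to the alkene carbon with the two groups. C6-C8 drops to a single bond, and C9-N2 drops from a triple to a double bond. N2 takes part in neither new bond and stays attached to C9 and C3.

The product `C[C:9]1=[N:2][CH2:3][C@@:8](C)(C(F)(F)F)[CH2:6]1` is a five-membered ring with one nitrogen atom, one carbon-nitrogen double bond and no formal charges. Walk round it: C9, N2, C3, C8, C6, and back to C9. C9 still carries its methyl group, and C8 still carries both of its groups. C3 now stands between N2 and C8, and C6 between C8 and C9, each with its two hydrogens. C8 has four different neighbours and is drawn with one configuration.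

Energies are electronic, at B3LYP-D3(BJ)/def2-SVP in the gas phase, counted from the complex of the two partners; how far a bond has come means the share made of its change in Wiberg bond order between the path's two ends. The barrier comes to 4.9 kcal/mol, the reaction energy to -69.3 kcal/mol. At the saddle point C9-C6 measures 2.40 Å (bond order 0.24) and C3-C8 measures 2.62 Å (bond order 0.18). There the two forming bonds have come 20% of their way on the mean; in its class, 171 steps computed alike, the median is 23% and eight of ten lie between 17% and 27%: this step lies inside that span. These steps split at their median reaction energy, -61.9 kcal/mol: the more downhill half has its saddle points at a median of 22%, the other half at 24%: in this class the bonds have come less far at the saddle points of the more downhill steps; this step is of the more downhill half. Three classes, computed alike and ordered by their median reaction energies, each with that median and, behind it, the median of how far the bonds have come at its saddle points: this step's own class, 171 steps: -61.9 kcal/mol, 23%; 72 steps of the kind a 1,3-dipolar cycloaddition of a nitrone to an imine: -11.8 kcal/mol, 44%; 171 steps of the kind a 1,3-shift of a silyl group from carbon to oxygen: -7.8 kcal/mol, 54%. On a next step of this step's class allow for 6 points to either side of the class's median: eight of ten or more of its steps lie within that; less far the more downhill that next step is. For steps of this kind the more reliable ωB97M-V/def2-TZVP puts the reaction energy about 8 kcal/mol lower than B3LYP-D3(BJ)/def2-SVP does, which would make it about -77 kcal/mol for this step. At ωB97M-V/def2-TZVP the median reaction energy for this step's class would be about -70 kcal/mol in place of -61.9 kcal/mol.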